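Let us start with what sits on the board: `C/[CH:8]=[N+:9]1\CCC(=O)[N-:5]1.C/[CH:4]=[N:1]/C>>C[C@H:8]1[N:9]2CCC(=O)[N:5]2[C@H:4](C)[N:1]1C`. On the left-hand molecule, C8 carries a methyl group and one hydrogen, and it is double-bonded to N9. N9 has a formal plus charge and stands in a five-membered ring, whose other members are two methylene carbons, a carbonyl carbon and N5. N5 has a formal minus charge and sits right next to that carbonyl group. Read along the chain, C8, N9 and N5 form a three-atom stretch with N9 in the middle. On the right-hand molecule, C4 carries a methyl group and is double-bonded to N1, and N1 has a methyl group of its own.

As drawn, from left to right, this step is a 1,3-dipolar cycloaddition of an azomethine imine to an imine.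

Now let us mark up the drawing. Two bonds form: C8-N1 and N5-C4. C8-N9 drops to a single bond, and N1-C4 drops to a single bond. The product holds a new five-membered ring of C8, N9, N5, C4 and N1, beside the ring that was already there, and it carries no formal charges.

We have one saddle point to talk about, of exo shape. It and the minima on both sides were optimised at B3LYP-D3(BJ)/def2-SVP, and each other level we take up today is a single point on those geometries. Three questions go on the board. How high is the barrier? What is the reaction energy? And how far do those numbers differ from level to level?

Unless something else is named, barriers are counted from the separated molecules and given in electronic energy, in the gas phase, at B3LYP-D3(BJ)/def2-SVP. We begin at the geometry's own level, where the calculation has a 2.0 kcal/mol barrier in electronic energy above the separated molecules at B3LYP-D3(BJ)/def2-SVP in the gas phase. For the two sides of the equation we write down a -31.2 kcal/mol reaction energy in electronic energy between the separate, relaxed molecules of the two sides at B3LYP-D3(BJ)/def2-SVP in the gas phase.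

Next, let us take the dispersion term away and look again. Now the saddle point stands at an 11.9 kcal/mol barrier in electronic energy above the separated molecules at B3LYP/def2-SVP//B3LYP-D3(BJ)/def2-SVP in the gas phase. The two sides of the equation come to a -22.1 kcal/mol reaction energy in electronic energy between the separate, relaxed molecules of the two sides at B3LYP/def2-SVP//B3LYP-D3(BJ)/def2-SVP in the gas phase. We can write the effect of that term as a line of its own: at B3LYP-D3(BJ)/def2-SVP, in electronic energy, the D3(BJ) dispersion term lowers the barrier, counted from the separated molecules, by 9.9 kcal/mol.

Our next entry is PBE0-D3(BJ)/def2-SVP, and here we note two starting points for the one saddle point. The calculation yields a 0.1 kcal/mol barrier in electronic energy above the separated molecules at PBE0-D3(BJ)/def2-SVP//B3LYP-D3(BJ)/def2-SVP in the gas phase, and also a 9.0 kcal/mol barrier in electronic energy above the complex of the two partners at PBE0-D3(BJ)/def2-SVP//B3LYP-D3(BJ)/def2-SVP in the gas phase. One caution: in a basis of this size each partner borrows the other's basis functions once the two are close, which lowers the complex and the transition state by a few kcal/mol against the separated molecules (basis-set superposition). For the two sides of the equation we have a -39.7 kcal/mol reaction energy in electronic energy between the separate, relaxed molecules of the two sides at PBE0-D3(BJ)/def2-SVP//B3LYP-D3(BJ)/def2-SVP in the gas phase. Let us put the comparison beside it: from B3LYP-D3(BJ)/def2-SVP to PBE0-D3(BJ)/def2-SVP//B3LYP-D3(BJ)/def2-SVP the barrier, counted from the separated molecules, falls by 1.9 kcal/mol; both barriers are in electronic energy in the gas phase.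

That leaves one entry on the board, ωB97X-D/def2-SVP. What does it say about this saddle point? We find a 2.3 kcal/mol barrier in electronic energy above the separated molecules at ωB97X-D/def2-SVP//B3LYP-D3(BJ)/def2-SVP in the gas phase. The two sides of the equation stand at a -40.2 kcal/mol reaction energy in electronic energy between the separate, relaxed molecules of the two sides at ωB97X-D/def2-SVP//B3LYP-D3(BJ)/def2-SVP in the gas phase. From B3LYP-D3(BJ)/def2-SVP to ωB97X-D/def2-SVP//B3LYP-D3(BJ)/def2-SVP the barrier, counted from the separated molecules, moves by 0.3 kcal/mol: the two values count as about the same; both barriers are in electronic energy in the gas phase.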